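The forecaster could see the structures, the bonds that change, the level, the medium and what was asked; it could see no number from the calculation. The step in front of it runs `O=C[C@H:4]([O:8][CH:5]=[O:7])[CH2:3]c1ccco1>>[OH:7][CH:5]=[O:8].O=C/[CH:4]=[CH:3]\c1ccco1`. As drawn, from left to right, this step is an ester pyrolysis (syn elimination of an acid from a carboxylic or carbonic ester).

Read atom by atom, the drawing is plain. C4 carries an aldehyde group and the ester oxygen O8, and O8 is joined to the formyl carbon C5, whose other oxygen is O7. The neighbouring carbon C3 carries H3 and a furan ring. On the product side the former H3 sits on O7 in formic acid, O8 has left C4, C5-O7 has dropped to a single bond, O8-C5 has risen to a double bond, and C3 and C4 are joined by a double bond with the furan ring on one end and the aldehyde on the other. So two bonds break, H3-C3 and C4-O8, and one forms, H3-O7. The atoms H3, C3, C4, O8, C5 and O7 make up a ring of six at the transition state. The aldehyde on C4 is s-trans there, with its oxygen on the side of its bond to C4 away from the forming double bond C3-C4.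

The forecaster pictured O7 reaching back to take H3 off C3 and O8 letting go of C4 in one concerted motion. It reasoned that the electrons would flow around the ring and that formic acid would leave together with the new double bond. Two substituents were thought to shape the barrier. The forecaster reasoned that the furan ring on C3 should make H3 easier to remove because electron deficiency developing at C3 would spread into that ring, but it was mistaken about the polarity: a carbon that is giving up a proton tends to build partial negative charge. It also expected the new double bond to be born conjugated with the ring. The aldehyde on C4 was expected to work the other way. The forecaster argued that C4 should carry a partial positive charge as it loses O8 and that a carbonyl next to it would resist that charge. It judged that the two effects would partly cancel. The product conjugation was expected to bring the barrier down somewhat, and the forecaster reasoned that the cost of locking the ring, with the aldehyde in its s-trans arrangement, would work against that. At the saddle point H3 should stand roughly midway between C3 and O7, and it should sit slightly nearer O7. The transition state should lie in the central region of the path.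

Now to the calculation. The setting, unless another is named: free energy (low modes after Grimme, 1 atm), ωB97M-V/def2-TZVP//B3LYP-D3(BJ)/def2-SVP, the gas phase, with a barrier measured from the minimum at the reactant end of the path. The climb to the saddle point comes out as a 48.9 kcal/mol barrier in free energy (low modes after Grimme, 1 atm) above the minimum at the reactant end of the path at ωB97M-V/def2-TZVP//B3LYP-D3(BJ)/def2-SVP in the gas phase. The blind forecast of 36.0 kcal/mol for the barrier in free energy (low modes after Grimme, 1 atm) above the minimum at the reactant end of the path at ωB97M-V/def2-TZVP//B3LYP-D3(BJ)/def2-SVP in the gas phase was 12.9 kcal/mol too low. The balance of the whole step is a 5.6 kcal/mol reaction energy in free energy (low modes after Grimme, 1 atm) between the minima at the two ends of the path at ωB97M-V/def2-TZVP//B3LYP-D3(BJ)/def2-SVP in the gas phase.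

Next, the hydrogen in transit. The carbon side shows H3-C3 measuring 1.10 Å at the reactant end of the path and H3-C3 measuring 1.33 Å at the transition state. The forecast of 1.35 Å for H3-C3 was 0.02 Å too long, which counts as a hit. The oxygen side shows H3-O7 measuring 0.98 Å at the product end of the path and H3-O7 measuring 1.29 Å at the transition state. The forecast of 1.25 Å for H3-O7 was 0.04 Å too short, which counts as a hit. The carbon-oxygen bond at C4 goes with C4-O8 measuring 1.43 Å at the reactant end of the path and C4-O8 measuring 1.94 Å at the transition state. The optimised structure has a single imaginary frequency of 1456i cm-1. In that motion, H3-O7 makes up 50% of the stretching of the three forming and breaking bonds in the imaginary mode, H3-C3 makes up 49% of the stretching of the three forming and breaking bonds in the imaginary mode and C4-O8 makes up 1% of the stretching of the three forming and breaking bonds in the imaginary mode.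

How far has each bond come? The charges are IAO charges and the bond orders are of Wiberg's kind, in the IAO basis, at B3LYP-D3(BJ)/def2-SVP. The bonds drawn as forming and breaking show an H3-O7 bond order of 0.37 at the transition state, an H3-C3 bond order of 0.44 and a C4-O8 bond order of 0.40. Of the two breaking bonds, the bond order of H3-C3 at the transition state, 0.44, and that of C4-O8, 0.40, are about the same. Inside the ring the saddle point also has a C3-C4 bond order of 1.27 at the transition state, an O8-C5 bond order of 1.46 and a C5-O7 bond order of 1.47. The charges give H3 with a charge of 0.16 e at the reactant end of the path and H3 with a charge of 0.28 e at the transition state. The ester oxygen appears as O8 with a charge of -0.34 e at the reactant end of the path and O8 with a charge of -0.43 e at the transition state.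

Measured against the two ends of the path, H3-O7 stands at 47% of its change in bond order, H3-C3 stands at 54% of its change in bond order and C4-O8 stands at 56% of its change in bond order. C4-O8 and H3-C3 are about equally far along at the transition state. The saddle point shows a synchronicity of 0.95 at the transition state. Along the path the bonds change in one stage. On average the three forming and breaking bonds stand at 52% of their change in bond order at the transition state. The blind forecast that the transition state would be central holds: the saddle point is central.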